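Of the carbon-nitrogen bond that is lost and the one that is made in this step, which changes first along the path?

The step as drawn is `c1cc(/[CH:5]=[CH:8]/[CH2:2][N:6]=[N+:9]=[N-:4])ccn1>>c1cc([C@@H:5]([N:4]=[N+:9]=[N-:6])[CH:8]=[CH2:2])ccn1`. As drawn, from left to right, this step is a [3,3]-sigmatropic shift of an allylic azide (Winstein rearrangement).

Read from the structures, the reactant carries the azide on C2 through N6, and C2 is joined to C8, which is double-bonded to C5. C5 bears the pyridine ring, and C2 bears two hydrogens. In the product the same chain of three nitrogens is attached to C5 through N4, the atom at the far end of the azide in the reactant. One bond forms, N4-C5, and one breaks, N6-C2. Along the carbon chain, C2-C8 rises to a double bond and C8-C5 drops to a single bond. The drawing leaves the spacing of these changes open. At the transition state, does C5 already hold N4 firmly as C2 lets go of N6, or does one end run well in front?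

The optimised saddle point has a single imaginary frequency of 288i cm-1. At the two ends of the path, the breaking bond starts with an N6-C2 distance of 1.48 Å at the reactant end of the path and the forming bond ends with an N4-C5 distance of 1.48 Å at the product end of the path. Between them, the saddle point has lengths of 2.12 Å for N4-C5 and 2.22 Å for N6-C2 at the transition state.

How far has each bond come? Bond orders are Wiberg bond orders in the IAO basis and charges are IAO charges, at B3LYP-D3(BJ)/def2-SVP. The saddle point has an N6-C2 bond order of 0.29 at the transition state and an N4-C5 bond order of 0.35. Put as progress, N6-C2 has made 70% of its change in bond order, while N4-C5 has made 37% of its change in bond order. At the transition state, N6-C2 is further along than N4-C5, and the calculation assigns a synchronicity of 0.69 at the transition state. As for the sequence, along the path N6-C2 changes before N4-C5. The transition state is central, and the path runs in one stage.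

What happens to the charge on the two atoms of the new bond? The calculation places -0.18 e on N4 at the reactant end of the path and then -0.31 e on N4 at the transition state. For the carbon partner, the charges are -0.13 e on C5 at the reactant end of the path and then -0.03 e on C5 at the transition state.

How high is the climb to this saddle point? Unless something else is named, an energy here is a free energy (low modes after Grimme, 1 M) at ωB97M-V/def2-TZVP on geometries from B3LYP-D3(BJ)/def2-SVP in the gas phase, and a barrier is counted from the minimum at the reactant end of the path. In the calculation, with the saddle point and the minima on both sides kept as optimised at B3LYP-D3(BJ)/def2-SVP, the barrier in free energy (low modes after Grimme, 1 M) above the minimum at the reactant end of the path in the gas phase comes to 25.5 kcal/mol at B3LYP-D3(BJ)/def2-SVP, 29.1 kcal/mol at PBE0-D3(BJ)/def2-SVP, 29.3 kcal/mol at ωB97X-D/6-311+G(d,p), 29.9 kcal/mol at ωB97X-D/def2-TZVP and 27.9 kcal/mol at ωB97M-V/def2-TZVP.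

Where does the step end? It closes with a reaction energy in free energy (low modes after Grimme, 1 M) between the minima at the two ends of the path at ωB97M-V/def2-TZVP//B3LYP-D3(BJ)/def2-SVP in the gas phase that comes to 2.1 kcal/mol.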